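Here is the step I have to think through: `CO[C@@:4]12[CH:2]=[CH:5][C@@H:11]([O:3][C:1]1=O)[C:7](C(F)(F)F)=[CH:8]2>>CO[c:4]1[cH:2][cH:5][cH:11][c:7](C(F)(F)F)[cH:8]1.O=[C:1]=[O:3]`.

The forecaster thought at once of a single event. It pictured the bridge leaving in one transition state, with the ring of six carbons ending up as a benzene ring. That is a place to start, so I fix the atoms.

As drawn, from left to right, this step is a retro-Diels-Alder loss of carbon dioxide from the bicyclic adduct of a 2-pyrone and an alkyne.

I read the drawing. C4 is a bridgehead. It carries the methoxy group and is bonded to C1, C2 and C8. C11 is the other bridgehead. It carries one hydrogen and is bonded to O3, C5 and C7. Three links run between the two bridgeheads. One link is the pair C2 and C5, drawn with a double bond. Another is the pair C8 and C7, also drawn double, and C7 bears the trifluoromethyl group. The remaining link is the lactone bridge: C1, which carries the carbonyl oxygen, and O3.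

Two bonds break: C4-C1 and C11-O3. These two tie the bridge to the ring. With both gone, O3-C1 rises to a double bond, and the bridge leaves as carbon dioxide. The ring stays behind, drawn as a benzene ring, with the methoxy group on C4 and the trifluoromethyl group on C7.

Now I follow the forecaster through those two bonds. The forecaster reasoned from the substituents. It expected C4 to take on partial positive character as C4-C1 stretched. It thought the methoxy lone pair would stabilise that character. It expected carboxylate-like charge on the departing bridge. The forecaster concluded that cleaving C4-C1 would be cheap. The forecaster reasoned that the trifluoromethyl group on C7 would make C11 a poor site for positive character. The forecaster expected C4-C1 clearly stretched at the transition state, and it expected C11-O3 only moderately lengthened. The forecaster judged that one bond well advanced and one less so would average out to a central transition state. On the height, the forecaster reasoned that a strong carbon-carbon bond had to be broken. It expected the methoxy group to ease the climb somewhat.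

I have the expectations. I turn to the calculation, one item at a time, and I start with the carbon-carbon bond.

The calculation takes us from C4-C1 at 1.58 Å at the reactant end of the path to C4-C1 at 1.83 Å at the transition state. The forecast of 2.20 Å for C4-C1 was 0.37 Å too long.

I commit to the same question for the carbon-oxygen bond. The computed path runs from C11-O3 at 1.46 Å at the reactant end of the path to C11-O3 at 1.83 Å at the transition state. The forecast of 1.90 Å for C11-O3 was 0.07 Å too long, which counts as a hit.

Lengths are one measure. I want a second one: how far has each bond moved? By bond order is meant the Wiberg bond order in the IAO basis, by charge the IAO charge, at B3LYP-D3(BJ)/def2-SVP.

The bond order of C4-C1 at the transition state, 0.55, and that of C11-O3, 0.51, are about the same. I look at the departing bridge next. The optimised structure has O3-C1 with a bond order of 1.39 at the transition state. I go round the ring now. The bonds drawn double in the reactant come in with C2-C5 with a bond order of 1.73 and C8-C7 with a bond order of 1.66. The bonds drawn single at C4 come in with C4-C2 with a bond order of 1.08 and C4-C8 with a bond order of 1.09. Those at C11 come in with C5-C11 with a bond order of 1.15 and C11-C7 with a bond order of 1.12.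

I return to the two breaking bonds and put each on a scale. C4-C1 stands at 35% of its change in bond order, and C11-O3 stands at 43% of its change in bond order. By this measure, the forecast that C4-C1 would be further along than C11-O3 does not hold. The two breaking bonds have made 39% of their change in bond order on average. The blind forecast that the transition state would be central does not hold: the saddle point is early.

That leaves the energy, and I need its terms. Unless something else is named, an energy here is an electronic energy at ωB97M-V/def2-TZVP on geometries from B3LYP-D3(BJ)/def2-SVP in the gas phase, and a barrier is counted from the minimum at the reactant end of the path.

For the whole step I write down a -53.7 kcal/mol reaction energy in electronic energy between the minima at the two ends of the path at ωB97M-V/def2-TZVP//B3LYP-D3(BJ)/def2-SVP in the gas phase. One question remains: how high is the climb to the transition state? The computed path has a barrier of 17.5 kcal/mol in electronic energy above the minimum at the reactant end of the path at ωB97M-V/def2-TZVP//B3LYP-D3(BJ)/def2-SVP in the gas phase. The blind forecast of 27.0 kcal/mol for the barrier in electronic energy above the minimum at the reactant end of the path at ωB97M-V/def2-TZVP//B3LYP-D3(BJ)/def2-SVP in the gas phase was 9.5 kcal/mol too high.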